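A: Start from the drawing, `O=C/[O+:3]=[C-:4]\[CH2:7][CH:9]=O`. C4 carries the formal negative charge and is drawn with a double bond to O3, which carries the positive one. O3 also bears a formyl group. On its other side C4 is bonded to the methylene carbon C7, and C7 holds the aldehyde carbon C9.

B: And the product?

A: `O=C[O:3][C:4]([CH:9]=O)=[CH2:7]`. C9 now sits on C4, C7 is a terminal methylene end, and O3 is an ordinary ester oxygen between C4 and its formyl carbon. The formal charges are gone.

B: Then the aldehyde group moves from one carbon to its neighbour. Name the bonds.

A: C4-C9 forms. C9-C7 breaks. C4-O3 drops to a single bond, and C4-C7 rises to a double bond.

B: C4, C7 and C9 are mutually linked while the group is in transit, so a three-membered ring of labelled atoms appears at the transition state, with C4-O3 outside it. What is open, then?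

A: Three things. How high is the climb? Where on the path does the transition state stand? And how do the forming and the breaking bond share the stretch in which the bonds change?

B: Conventions before any number.

A: For the energies, unless something else is named, an energy here is an electronic energy at B3LYP-D3(BJ)/def2-SVP in the gas phase, and a barrier is counted from the minimum at the reactant end of the path. For the electronic bookkeeping, the bond orders are of Wiberg's kind, in the IAO basis and the charges are IAO charges.

B: Take a point on the way up. I want to see how close C9 stands to C4 there, and what grip C7 still has on it.

A: In the calculation, at 26% of the stretch of the path in which the bonds change the electronic energy at B3LYP-D3(BJ)/def2-SVP in the gas phase is 10.9 kcal/mol above the minimum at the reactant end of the path, with C4-C9 at 1.98 Å (bond order 0.31), C9-C7 at 1.68 Å (0.72).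

B: Now the top. Where is it?

A: On that scale, the transition state comes at 32% of the stretch of the path in which the bonds change. As a verdict on its character, judged by how far the bond changes have come, the transition state is early.

B: And the height?

A: The path's own level yields an 11.6 kcal/mol barrier in electronic energy above the minimum at the reactant end of the path at B3LYP-D3(BJ)/def2-SVP in the gas phase. A single-point check on the same geometry returns a 13.7 kcal/mol barrier in electronic energy above the minimum at the reactant end of the path at ωB97M-V/def2-TZVP//B3LYP-D3(BJ)/def2-SVP in the gas phase.

B: Is there any resting place between the two bond changes, a species with the aldehyde carbon bridging?

A: The computed profile answers that: the path has a single stage.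

B: Then the sharing question. Where does each of the two bonds pass its midpoint?

A: For the new bond, C4-C9 reaches half of its change at 40% of the stretch of the path in which the bonds change. For the old one, C9-C7 reaches half of its change at 45% of that stretch.

B: Leave those two marks as they stand. Go to the product end; look at whether C9 has settled on C4, what remains between C9 and C7, and where the energy has gone.

A: The end of the stretch looks like this: at 99% of the stretch of the path in which the bonds change the electronic energy at B3LYP-D3(BJ)/def2-SVP in the gas phase is 40.9 kcal/mol below the minimum at the reactant end of the path, with C4-C9 at 1.54 Å (bond order 0.96), C9-C7 at 2.22 Å (0.08).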